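Question: how does the barrier of the cycloaddition `[CH:4]#[N+:1][NH-:7].C1CC([CH:6]=[CH2:2])C1>>C1CC([C@@H:6]2[CH:4]=[N:1][NH:7][CH2:2]2)C1` differ among the levels applied to its saddle point?

At the saddle point the reacting atoms C4, N1, N7, C2 and C6 form a ring of five atoms, and every bond that changes lies in it. The partners are `[CH:4]#[N+:1][NH-:7]`, a chain of three heavy atoms with C4 at one end and N7 at the other, and `[CH2:2]=[CH:6]C1CCC1`, a cyclobutane ring that carries a vinyl group. Within that group C6 is the carbon attached to the cyclobutyl ring and C2 is the terminal methylene carbon. Two bonds form: C4-C6 is a new bond between the two carbons, and N7-C2 is a new bond between nitrogen and the methylene end. As drawn, C4-N1 goes from a triple bond to a double bond, and C6-C2 drops to a single bond. The product is `[CH:4]1=[N:1][NH:7][CH2:2][C@@H:6]1C1CCC1`, in which C6 has become a stereocentre and still bears the cyclobutyl group.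

The saddle point and the minima on both sides were optimised at B3LYP-D3(BJ)/def2-SVP, and each further level is a single point on those structures. How high is the barrier, and what does each further level do to it? One convention is needed before any energy: what follows is electronic energy at B3LYP-D3(BJ)/def2-SVP in the gas phase wherever nothing else is named, with each barrier counted from the separated molecules.

The shifts come before the barriers, starting with the two levels that share a basis set. According to the calculation, in electronic energy in the gas phase, the change from B3LYP-D3(BJ)/def2-SVP to B3LYP/6-31G(d)//B3LYP-D3(BJ)/def2-SVP raises the barrier, counted from the separated molecules, by 4.7 kcal/mol. With the dispersion-corrected level in that same basis set, in electronic energy in the gas phase, the change from B3LYP-D3(BJ)/def2-SVP to B3LYP-D3(BJ)/6-31G(d)//B3LYP-D3(BJ)/def2-SVP lowers the barrier, counted from the separated molecules, by 1.1 kcal/mol. For the remaining level, in electronic energy in the gas phase, the change from B3LYP-D3(BJ)/def2-SVP to M06-2X/6-311+G(d,p)//B3LYP-D3(BJ)/def2-SVP raises the barrier, counted from the separated molecules, by 2.1 kcal/mol.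

Now the barriers themselves: the barrier in electronic energy above the separated molecules in the gas phase, always with the saddle point and the minima on both sides as optimised at B3LYP-D3(BJ)/def2-SVP, comes to 5.1 kcal/mol at B3LYP-D3(BJ)/def2-SVP, 9.8 kcal/mol at B3LYP/6-31G(d), 4.0 kcal/mol at B3LYP-D3(BJ)/6-31G(d) and 7.1 kcal/mol at M06-2X/6-311+G(d,p).

What does the step release? The geometry's own level yields a -62.1 kcal/mol reaction energy in electronic energy between the separate, relaxed molecules of the two sides at B3LYP-D3(BJ)/def2-SVP in the gas phase. The next single point returns a -58.8 kcal/mol reaction energy in electronic energy between the separate, relaxed molecules of the two sides at B3LYP/6-31G(d)//B3LYP-D3(BJ)/def2-SVP in the gas phase. Then comes a -64.2 kcal/mol reaction energy in electronic energy between the separate, relaxed molecules of the two sides at B3LYP-D3(BJ)/6-31G(d)//B3LYP-D3(BJ)/def2-SVP in the gas phase. The closing entry is a -67.4 kcal/mol reaction energy in electronic energy between the separate, relaxed molecules of the two sides at M06-2X/6-311+G(d,p)//B3LYP-D3(BJ)/def2-SVP in the gas phase.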